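Start with the bonds that have to be made and broken in `[CH:2]#[N+:1][CH2-:8].FC(F)C[C:7]#[CH:9]>>FC(F)C[C:7]1=[CH:9][CH:2]=[N:1][CH2:8]1`: which are they, by their atom labels? Two bonds form, C2-C9 and C8-C7, and the drawing marks none as breaking. What are the two molecules? On the left stand the nitrile ylide `[CH:2]#[N+:1][CH2-:8]` and the alkyne `FC(F)C[C:7]#[CH:9]`. The step drawn here, read from left to right, is a 1,3-dipolar cycloaddition of a nitrile ylide to an alkyne.

Take the nitrile ylide atom by atom. C2 carries one hydrogen and is drawn with a triple bond to N1. N1 carries the formal plus charge and has no hydrogen. C8 carries two hydrogens and the formal minus charge, and a single bond joins it to N1. You have, then, a chain of three heavy atoms, C2, N1 and C8, and its two outer carbons are the ones that take on new partners.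

Now the alkyne. Its triple bond runs between C7 and C9. C9 is the terminal carbon and carries one hydrogen. What is attached to C7? A difluoroethyl group, bound through its methylene carbon, with the two fluorine atoms on the carbon beyond it. C7 itself has no hydrogen.

Which end of the ylide meets which end of the alkyne? As drawn, C2 bonds to the terminal carbon C9, and C8 bonds to C7, the carbon with the substituent.

And what comes out? The product is `FC(F)C[C:7]1=[CH:9][CH:2]=[N:1][CH2:8]1`, a five-membered ring of C7, C9, C2, N1 and C8. In that ring C9-C7 is drawn double, where the alkyne has it triple. The carbon-nitrogen bond at C2, triple in the ylide, is drawn double as well. What has become of the formal charges? The ring carries none. C8 is now a methylene between N1 and C7, C2 and C9 each keep their one hydrogen, and the difluoroethyl group stays on C7.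

A bond's progress is the share made of its change in Wiberg bond order from end to end of the path; the energies, electronic, in the gas phase, at B3LYP-D3(BJ)/def2-SVP, count from the complex of the two partners. 10.9 kcal/mol is the barrier, -89.1 kcal/mol the reaction energy. The saddle point in numbers: C2-C9 2.42 Å (bond order 0.23) and C8-C7 2.47 Å (bond order 0.21). On the mean the two forming bonds have come 20% of their way at the saddle point; the 207 steps of its class computed alike show a median of 19%, eight of ten between 16% and 20%: this step lies at the upper edge of that span, within a point of its end. Up to a reaction energy of -86.8 kcal/mol, their median, these steps make up the more downhill half, with saddle points at a median of 18%; the other half at 19%: within a point of each other: in this class the two halves do not part; this step is of the more downhill half. Taken class by class, 167 classes computed alike: the classes' saddle points lie at a median of 26% in the third with the most downhill median reaction energies (-107.9 kcal/mol to -35.0 kcal/mol), 39% in the middle third, 51% in the third at the uphill end (-7.8 kcal/mol to +38.4 kcal/mol); this step's class, at -86.8 kcal/mol, belongs to the first third; for related steps textbooks know this direction, the more downhill the earlier the saddle point, as the Hammond postulate. Within 3 points of the median of this step's class: there lie eight of ten or more of its steps, and so much a next step of the class has to allow for.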